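`Fc1ccc[c:4]([S@@+:8]([CH2-:3])[CH2:5][CH3:1])c1`

The sulfur atom S8 carries three different groups: the methylene carbon C3, an ethyl group and an aryl ring attached through C4, with a fluorine on the ring meta to C4. As drawn, S8 has a formal plus charge and C3, right next to it, a formal minus charge. The reaction is `Fc1ccc[c:4]([S@@+:8]([CH2-:3])[CH2:5][CH3:1])c1>>Fc1ccc[c:4]([S:8][CH3:3])c1.[CH2:5]=[CH2:1]`. The step drawn here, read from left to right, is an alpha',beta elimination of a free sulfonium ylide over five centres, the ylide carbon taking the beta hydrogen, giving an alkene and a sulfide.

The reacting atoms lie along one chain in the drawing: C3, S8, C5, C1 and H1. C3 starts with two hydrogens and its bond to sulfur. C5 is the ethyl carbon bonded to S8, and C1 is the ethyl end carbon, with three hydrogens, one of them H1. Three drawn bonds form or break in this step. The H1-C1 bond breaks and the H1-C3 bond forms, which hands H1 from the ethyl end to the ylide carbon. The C5-S8 bond breaks too, and the C1-C5 bond rises to a double bond. What is new in the products is a neutral sulfur with a methyl group at C3, now bearing three hydrogens, and a separate ethene molecule, in which C1 and C5 each bear two hydrogens.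

The two barriers told here count from the reactant at its lowest located minimum; in this class one molecule passes through the saddle point; all at B3LYP-D3(BJ)/def2-SVP, geometries and harmonic frequencies too, as an ideal gas at 298.15 K and 1 atm. Zero-point energy, thermal enthalpy and entropy all change on the way up; the first two changes, and minus the temperature times the third, make the electronic barrier a free energy of activation. In free energy the barrier of this step reads 10.0 kcal/mol, in electronic energy 12.2 kcal/mol: they differ by the correction, -2.2 kcal/mol. The class is counted over 62 steps: their median correction is -1.9 kcal/mol, and four in five of them fall between -2.4 kcal/mol and -1.3 kcal/mol; the step told here lies inside that range. For a further step of the class: its electronic barrier less 1.9 kcal/mol, margin 0.6 kcal/mol: enough in at least four of five counted steps. Here: 10.3 kcal/mol with the median correction, 10.0 kcal/mol by the calculation: 0.3 kcal/mol apart, inside the margin. This step's electronic barrier is better taken from ωB97M-V/def2-TZVP, which on the same geometries gives 20.7 kcal/mol.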